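Start with the drawing: `C[C:9]1=[CH:4]C[CH:8]=[CH:5]1.CC(=O)OC[CH:7]=[O:2]>>CC(=O)OC[C@@H:7]1[C@@H:8]2C[C@@H:4]([C:9](C)=[CH:5]2)[O:2]1`. C9 carries the methyl group and is bonded to C4, one end of the diene. C8, the other end, carries a single hydrogen, and C5 links it to C9. A ring methylene joins C4 and C8. On the aldehyde, C7 bears the acetoxymethyl group and is double-bonded to O2.

As drawn, from left to right, this step is a hetero-Diels-Alder reaction of a diene with a heterodienophile.

C8-C7 and C4-O2 are the two new bonds. C7-O2, C9-C4 and C8-C5 each drop to a single bond, and C5-C9 rises to a double bond.

How high should the climb be? From the structures one would expect a carbonyl group to be a poorer partner for the diene than an activated alkene. The forecaster reasoned that the ester group would activate the aldehyde weakly through induction, since it is not conjugated with the carbonyl. With no acid catalyst present, the barrier should stand above that of an all-carbon reaction with an activated alkene. The forecaster reasoned that two new sigma bonds would replace two pi bonds. Giving up a strong carbonyl pi bond should still release less energy than in the all-carbon case.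

From here on, unless the sentence names something else, read every energy as electronic energy at ωB97M-V/def2-TZVP on geometries from B3LYP-D3(BJ)/def2-SVP in the gas phase and every barrier as measured from the separated molecules. The path computed for this step runs through the exo saddle point, though the endo one is lower in energy. The calculation gives a 20.0 kcal/mol barrier in electronic energy above the separated molecules at ωB97M-V/def2-TZVP//B3LYP-D3(BJ)/def2-SVP in the gas phase. The blind forecast of 26.0 kcal/mol for the barrier in electronic energy above the separated molecules at ωB97M-V/def2-TZVP//B3LYP-D3(BJ)/def2-SVP in the gas phase lies 6.0 kcal/mol over the calculated value.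

Zero-point energy is the vibrational energy that a molecule keeps even at absolute zero. That term in place, the saddle point shows a 22.2 kcal/mol barrier in electronic energy with zero-point energy above the separated molecules at ωB97M-V/def2-TZVP//B3LYP-D3(BJ)/def2-SVP in the gas phase. Enthalpy comes next, with a 21.5 kcal/mol barrier in enthalpy above the separated molecules at ωB97M-V/def2-TZVP//B3LYP-D3(BJ)/def2-SVP in the gas phase. Free energy then gives a 34.4 kcal/mol barrier in free energy (harmonic, 1 atm) above the separated molecules at ωB97M-V/def2-TZVP//B3LYP-D3(BJ)/def2-SVP in the gas phase. Handling the low modes after Grimme gives a 35.6 kcal/mol barrier in free energy (low modes after Grimme, 1 atm) above the separated molecules at ωB97M-V/def2-TZVP//B3LYP-D3(BJ)/def2-SVP in the gas phase. Moving the standard state brings a 32.5 kcal/mol barrier in free energy (harmonic, 1 M) above the separated molecules at ωB97M-V/def2-TZVP//B3LYP-D3(BJ)/def2-SVP in the gas phase and a 33.7 kcal/mol barrier in free energy (low modes after Grimme, 1 M) above the separated molecules at ωB97M-V/def2-TZVP//B3LYP-D3(BJ)/def2-SVP in the gas phase.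

Where does the count begin? The saddle point also shows a 25.4 kcal/mol barrier in electronic energy above the complex of the two partners at ωB97M-V/def2-TZVP//B3LYP-D3(BJ)/def2-SVP in the gas phase. The same start also brings a 28.6 kcal/mol barrier in free energy (low modes after Grimme, 1 atm) above the complex of the two partners at ωB97M-V/def2-TZVP//B3LYP-D3(BJ)/def2-SVP in the gas phase.

The path ends on a -8.8 kcal/mol reaction energy in electronic energy between the minima at the two ends of the path at ωB97M-V/def2-TZVP//B3LYP-D3(BJ)/def2-SVP in the gas phase. The calculation also has a -4.8 kcal/mol reaction energy in electronic energy between the minima at the two ends of the path at B3LYP-D3(BJ)/def2-SVP in the gas phase. The two sides give a -14.1 kcal/mol reaction energy in electronic energy between the separate, relaxed molecules of the two sides at ωB97M-V/def2-TZVP//B3LYP-D3(BJ)/def2-SVP in the gas phase. The blind forecast of -12.0 kcal/mol for the reaction energy in electronic energy between the separate, relaxed molecules of the two sides at ωB97M-V/def2-TZVP//B3LYP-D3(BJ)/def2-SVP in the gas phase lies 2.1 kcal/mol over the calculated value.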